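`CO[C:8]1=[C:6](N(C)C(C)=O)[C@H:1]2CC[C@@H:5]1[C:4]2=[O:3]>>CO[C:8]1=[CH:5]CC[CH:1]=[C:6]1N(C)C(C)=O.[C-:4]#[O+:3]`

`CO[C:8]1=[C:6](C=O)[C@H:1]2CC[C@@H:5]1[C:4]2=[O:3]>>CO[C:8]1=[CH:5]CC[CH:1]=[C:6]1C=O.[C-:4]#[O+:3]`

As drawn, from left to right, either reaction is a cheletropic loss of carbon monoxide from a cyclic ketone to a diene.

The acetyl(methyl)amino member and the formyl member share one bicyclic frame: a six-membered carbon ring with one double bond, spanned by a one-carbon ketone bridge. In both, the ketone carbon C4 carries O3 and is bonded to the two bridgehead carbons, C1 and C5. Two methylene carbons link C1 and C5 on one side of the frame. On the other side, C1 is bonded to C6, C5 is bonded to C8, and the ring double bond lies between C6 and C8. C8 bears a methoxy group in both members. Two bonds break, C1-C4 and C5-C4, and no new bond between atoms of the frame forms as drawn. C1-C6 rises to a double bond, C8-C5 rises to a double bond, C4-O3 rises to a triple bond, and C6-C8 drops to a single bond. The group on C6 is what differs: the acetyl(methyl)amino member has an amide nitrogen on C6, and that nitrogen also carries a methyl and an acetyl group, whereas the formyl member has a formyl group, bonded through its carbon. C6 is at neither end of a breaking bond; it stands next to C1, which loses its bond to C4. The products are carbon monoxide, made up of C4 and O3, and a six-membered ring diene that keeps the methoxy group on C8 and the varied group on C6.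

Gaps of 1.0 kcal/mol or less are left uncalled; all barriers here are electronic energies from one level, B3LYP-D3(BJ)/def2-SVP; each structure is the one optimised in the gas phase, and the solvent model is laid on it by a single point; both members' barriers are counted from the reactant at its lowest located minimum. The barriers in the gas phase are 32.6 kcal/mol for the acetyl(methyl)amino member and 35.2 kcal/mol for the formyl member; between the two lies a gap of 2.6 kcal/mol, the acetyl(methyl)amino member being the lower. In a conductor-like polarizable continuum model of toluene the calculation gives 33.4 kcal/mol for the acetyl(methyl)amino member and 35.4 kcal/mol for the formyl member; the gap is 2.0 kcal/mol, and the lower barrier is the acetyl(methyl)amino member's. The change from the gas phase to the conductor-like model of toluene moves the acetyl(methyl)amino member's barrier by +0.8 kcal/mol and the formyl member's by +0.2 kcal/mol; with its sign, as the formyl member's barrier less the acetyl(methyl)amino member's, the gap reads +2.6 kcal/mol and then +2.0 kcal/mol: a move of 0.6 kcal/mol. Across 320 counted pairs of 264 reactions in this class, by size, the median move is 1.1 kcal/mol for a barrier and 0.1 kcal/mol for a gap, and eight gaps of ten move by 0.3 kcal/mol or less; where the gap is called in the gas phase, in 131 pairs, the order holds in the conductor-like model of toluene in 122, turns in none and is too close to call in 9; the count holds this pair too. Should a further pair of this class come up, the estimate of the gap in the conductor-like model of toluene is the gap in the gas phase, to within 0.3 kcal/mol in eight cases of ten; a barrier by itself moves by 1.1 kcal/mol in the median, at least twice as far as a gap (0.1 kcal/mol); the 0.3 kcal/mol comes from the spread of the gaps' moves and holds nothing of the error of the continuum model. Here the gap moves by 0.6 kcal/mol and so lies beyond the 0.3 kcal/mol that eight of ten keep; the pair's order holds: the acetyl(methyl)amino member has the lower barrier in the gas phase and in the conductor-like model of toluene.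

How often such an estimate holds was counted on some computed cases of the class; for further cases it may hold less often.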